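`COC[N+:2]([BH3-:5])=[CH2:3]`

Note to self: the bond to make is H5-C3 and the bond to break is B5-H5, in `COC[N+:2]([BH3-:5])=[CH2:3]>>COC[N:2]([BH2:5])[CH3:3]`.

As drawn, from left to right, this step is a hydride shift from boron to carbon in the Lewis adduct of a borane and an imine. The step starts from the Lewis adduct of the borane and the imine, and the B-N bond stays; the saddle point and the path are computed here for that adduct alone, in the gas phase.

Reactant side: one molecule, the adduct, drawn with a formal plus charge on N2 and a formal minus charge on B5. N2 has three partners: B5, C3 through a double bond, and the methylene carbon of a methoxymethyl group. B5 holds three hydrogens, H5 among them. C3 is a methylene end with two hydrogens of its own. Product side: one neutral molecule, with no formal charges drawn. The former H5 is now on C3, and C3 is a methyl group on N2. C3-N2 drops to a single bond. N2 now has three single bonds, to B5, C3 and the methoxymethyl group. B5 has three partners as drawn: two hydrogens and N2.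

Reaction energies are differences between the reactant and the product, each at its lowest located minimum; the comparison is of electronic energies in the gas phase; the two levels differ in how the energy is computed, not in the structures: the geometries are those of B3LYP-D3(BJ)/def2-SVP. This step's reaction energy reads -31.5 kcal/mol at B3LYP-D3(BJ)/def2-SVP and -30.6 kcal/mol at B3LYP-D3(BJ)/def2-TZVP: a shift of +0.9 kcal/mol. Within the class, over 108 counted steps, the median shift is +1.3 kcal/mol and eight of ten fall between +0.9 kcal/mol and +1.6 kcal/mol; this step, one of those counted, lies at the lower end of that span. With a further step of this class in hand, the reaction energy at B3LYP-D3(BJ)/def2-TZVP is estimated as the one at B3LYP-D3(BJ)/def2-SVP plus 1.3 kcal/mol, with a margin of 0.4 kcal/mol, that span's farthest reach from its median; what the margin covers is the shift's spread among the counted steps, not the error of either level. Worked on this step, -31.5 kcal/mol plus 1.3 kcal/mol makes -30.2 kcal/mol; at B3LYP-D3(BJ)/def2-TZVP the calculation gives -30.6 kcal/mol; the difference, 0.4 kcal/mol, is inside the margin; the rule aside, 0.9 kcal/mol separates the value at B3LYP-D3(BJ)/def2-SVP from the value at B3LYP-D3(BJ)/def2-TZVP.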